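`O=c1o[cH:1][c:8](Cl)[cH:9][cH:4]1.[CH:7]#[CH:6]>>O=C1O[C@H:1]2[C:8](Cl)=[CH:9][C@@H:4]1[CH:7]=[CH:6]2`

`O=c1o[cH:1][c:8](C(F)(F)F)[cH:9][cH:4]1.[CH:7]#[CH:6]>>O=C1O[C@@H:1]2[C:8](C(F)(F)F)=[CH:9][C@H:4]1[CH:7]=[CH:6]2`

The pair shown is made of two reactions of a single class: from left to right as drawn, a Diels-Alder reaction of a 2-pyrone with an alkyne each time.

The chloro member and the trifluoromethyl member differ at one position: C8 bears a chloro group in the one and a trifluoromethyl group in the other. On the left-hand side of each reaction stand two separate molecules: the substituted pyrone, a ring of six atoms that includes a carbonyl carbon and a ring oxygen, and the alkyne, with C6 and C7 as its two carbons. On the right-hand side stands one bicyclic lactone. Two bonds form, the same in both members: C4-C7 and C1-C6. No connection between two atoms is lost; the other changes are changes of bond order. C8-C1 and C4-C9 drop to single bonds, C9-C8 rises to a double bond, and C7-C6, triple on the left, drops to a double bond. C1 and C4 are now bridgeheads, joined by three bridges: C8 and C9, C7 and C6, and the ring oxygen with the carbonyl carbon. The changed group sits on C8 on both sides. C8 forms no new bond, but two of its ring bonds change order. It stands next to C1, one end of the new C1-C6 bond, and is separated from C4 by C9.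

The four reaction energies are computed at B3LYP-D3(BJ)/def2-SVP for the gas phase; one definition serves both members: right-hand side less left-hand side, taken between the separate, relaxed molecules of the two sides; lower means more negative or less positive, and a lower member is named only where the two differ by more than 1.0 kcal/mol; structures are not part of the comparison: reactants and products are those of B3LYP-D3(BJ)/def2-SVP, and so are the harmonic frequencies; a molecule's zero-point-corrected energy takes in, beside the electronic energy, the energy that its harmonic vibrations keep at absolute zero.

For the reaction energy in electronic energy the calculation returns -40.8 kcal/mol for the chloro member and -39.7 kcal/mol for the trifluoromethyl member; the difference comes to 1.1 kcal/mol, and the lower value belongs to the chloro member.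

The reaction energies in the zero-point-corrected energy are -35.6 kcal/mol (the chloro member) and -34.6 kcal/mol (the trifluoromethyl member): a difference of 1.0 kcal/mol, too close to call.

Subtracting the chloro member's reaction energy from the trifluoromethyl member's gives the energy of a formal exchange: the trifluoromethyl member's reaction forwards, the chloro member's backwards.

The chloro member's reaction energy shifts by +5.2 kcal/mol between electronic energy and the zero-point-corrected energy; the trifluoromethyl member's shifts by +5.1 kcal/mol; the difference was +1.1 kcal/mol and becomes +1.0 kcal/mol: a change of 0.1 kcal/mol.

For this class the count runs over 533 pairs, which draw on 315 reactions: a reaction energy shifts by 4.2 kcal/mol in the median, a difference by 0.2 kcal/mol (sizes only); eight in ten differences change by 0.6 kcal/mol at most; ranking is possible in electronic energy for 414 pairs: in the zero-point-corrected energy the ranking comes out the same in 393, opposite in none, too close to call in 21; this pair was itself counted.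

Given a further pair from this class, the difference in electronic energy serves as the estimate in the zero-point-corrected energy, to within 0.6 kcal/mol eight times out of ten; in 393 of the 414 ranked pairs the lower member stays the same; for a single reaction energy the median shift is 4.2 kcal/mol, two times the difference's 0.2 kcal/mol or more; the counts compare one setting with the other and give no verdict on the harmonic treatment.

For this pair the rule is off by 0.1 kcal/mol, a miss within the 0.6 kcal/mol that covers eight pairs in ten; the chloro member lies lower in electronic energy, while in the zero-point-corrected energy no lower member can be named.

How often such an estimate holds was counted on some computed cases of the class; for further cases it may hold less often.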